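`[F:4][C:8][F:9].CC[C:3]#[C:7]CC#N`

C8 carries the two fluorines F4 and F9 and no other substituent. C3 of the alkyne bears an ethyl group, and C7 bears a methylene group that in turn carries the cyano group. The reaction as drawn is `[F:4][C:8][F:9].CC[C:3]#[C:7]CC#N>>CC[C:3]1=[C:7](CC#N)[C@:8]1([F:4])[F:9]`. C8-C3 and C8-C7 form, and C3-C7 drops to a double bond. The step drawn here, read from left to right, is an addition of a singlet carbene to an alkyne (a cyclopropene forms).

From the structures alone, a reader would begin with the carbene. The forecaster reasoned that lone pairs on F4 and F9 would feed the empty orbital on C8 and leave a stabilised, selective carbene. The forecaster argued that such a carbene should still have to cross a barrier above the complex of the two partners. One would expect the ethyl group on C3 to push electron density into the alkyne, and the cyano group should draw it away from the side of C7. The forecaster concluded that an electrophilic carbene should therefore bond to C3 first, and that C8-C7 should lag behind C8-C3. The forecaster expected an early transition state for this ring formation. The forecaster pictured one continuous motion over a single transition state, with no intermediate along the way.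

The discussion can now turn to the path itself. The bond orders are of Wiberg's kind, in the IAO basis and the charges are IAO charges. Unless something else is named, an energy here is an electronic energy at B3LYP-D3(BJ)/def2-SVP in the gas phase, and a barrier is counted from the complex of the two partners.

The atoms to watch are C8, C3 and C7. At 25% of the stretch of the path in which the bonds change the electronic energy at B3LYP-D3(BJ)/def2-SVP in the gas phase is 4.5 kcal/mol above the complex of the two partners, with C8-C3 at 2.62 Å (bond order 0.17), C8-C7 at 2.21 Å (0.21).

Where does the transition state lie? The transition state comes at 37% of the stretch of the path in which the bonds change. The blind forecast that the transition state would be early holds: the two forming bonds have made 32% of their change in bond order at the transition state, on average: by that measure (under 40% early, over 60% late) it is early; where it lies on the way, in per cent of the stretch, is another measure.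

The height of the pass comes next. The calculation arrives at a barrier in electronic energy above the complex of the two partners at ωB97M-V/def2-TZVP//B3LYP-D3(BJ)/def2-SVP in the gas phase that comes to 10.1 kcal/mol. The level of the geometry gives a barrier in electronic energy above the complex of the two partners at B3LYP-D3(BJ)/def2-SVP in the gas phase that comes to 5.5 kcal/mol. The blind forecast of 11.0 kcal/mol for the barrier in electronic energy above the complex of the two partners at B3LYP-D3(BJ)/def2-SVP in the gas phase lies 5.5 kcal/mol over the calculated value.

The two forming bonds can also be located singly along the stretch. C8-C3 reaches half of its change at 53% of the stretch of the path in which the bonds change, and C8-C7 reaches half of its change at 44% of that stretch. The blind forecast that C8-C3 would change before C8-C7 along the path has the numbers leaning against it: they put C8-C7 ahead, though not by enough on every measure for a firm call.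

Return now to C8 and its contacts with C3 and C7. At 75% of the stretch of the path in which the bonds change the electronic energy at B3LYP-D3(BJ)/def2-SVP in the gas phase is 5.7 kcal/mol below the complex of the two partners, with C8-C3 at 2.06 Å (bond order 0.67), C8-C7 at 1.46 Å (0.99).

At 75% of that stretch the path is not yet at its end: the energy there lies 46.7 kcal/mol above the minimum at the product end of the path. The calculation places the whole step at a reaction energy in electronic energy between the minima at the two ends of the path at B3LYP-D3(BJ)/def2-SVP in the gas phase that comes to -52.4 kcal/mol. The blind forecast that the path would run in one stage holds: the path has a single stage.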